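How high is the barrier of this step, when I keep seeing several different numbers for one saddle point?

Begin with what sits on the reacting atoms in `C=C[C:6]#[N+:5][O-:1].COC(=O)C1=CC(=O)[CH:8]=[CH:7]C1=O>>C=C[C:6]1=[N:5][O:1][C@H:7]2C(=O)C(C(=O)OC)=CC(=O)[C@@H:8]12`. C6 carries a vinyl group and has a triple bond to N5, which carries O1. C7 and C8 are the two carbons of a ring double bond, each with one hydrogen, and each is joined to a ring carbonyl carbon. The ester group stands on the other double bond of that six-membered ring. On the right, C6-C8 and O1-C7 are new bonds, C8-C7 drops to a single bond, C6-N5 drops to a double bond, and a five-membered ring closes through C6, N5, O1, C7 and C8.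

The step drawn here, read from left to right, is a 1,3-dipolar cycloaddition of a nitrile oxide to an alkene.

The forecaster reasoned that the double bond between two ketone groups would be strongly electron-poor. The forecaster thought that the ester group would pull further density from the ring. It assumed that both new bonds would form at an unsubstituted edge with minimal hindrance. The forecaster concluded that the barrier should be low, appreciably lower than for a plain alkene. For the reaction energy, the forecaster reasoned that gaining two new sigma bonds would be strongly downhill. It expected the lost conjugation of that double bond with the carbonyls to offset part of this. It also expected some cost from the fused framework. The forecaster concluded that the step would be clearly exothermic.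

Now to your question. What follows is electronic energy at ωB97M-V/def2-TZVP on geometries from B3LYP-D3(BJ)/def2-SVP in the gas phase wherever nothing else is named, with each barrier counted from the separated molecules. The starting figure is a barrier of 8.3 kcal/mol in electronic energy above the separated molecules at ωB97M-V/def2-TZVP//B3LYP-D3(BJ)/def2-SVP in the gas phase. The blind forecast of 10.0 kcal/mol for the barrier in electronic energy above the separated molecules at ωB97M-V/def2-TZVP//B3LYP-D3(BJ)/def2-SVP in the gas phase came out 1.7 kcal/mol too high, which counts as a hit.

Take the kinds of energy one at a time. The next entry is a barrier of 9.2 kcal/mol in electronic energy with zero-point energy above the separated molecules at ωB97M-V/def2-TZVP//B3LYP-D3(BJ)/def2-SVP in the gas phase, and going from electronic energy to electronic energy with zero-point energy at B3LYP-D3(BJ)/def2-SVP in the gas phase moves the barrier, counted from the separated molecules, by 0.9 kcal/mol, which counts as about the same. Enthalpy comes next, with a barrier of 8.7 kcal/mol in enthalpy above the separated molecules at ωB97M-V/def2-TZVP//B3LYP-D3(BJ)/def2-SVP in the gas phase. The step to free energy yields a barrier of 22.2 kcal/mol in free energy (harmonic, 1 atm) above the separated molecules at ωB97M-V/def2-TZVP//B3LYP-D3(BJ)/def2-SVP in the gas phase. Going from electronic energy to free energy (harmonic, 1 atm) at B3LYP-D3(BJ)/def2-SVP in the gas phase raises the barrier, counted from the separated molecules, by 13.9 kcal/mol.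

The treatment of low modes after Grimme places each vibration's entropy between that of a harmonic oscillator and that of a free rotor, closer to the rotor the softer the vibration, while zero-point energy and enthalpy stay harmonic. That treatment yields a barrier of 22.9 kcal/mol in free energy (low modes after Grimme, 1 atm) above the separated molecules at ωB97M-V/def2-TZVP//B3LYP-D3(BJ)/def2-SVP in the gas phase. The standard state is the last choice, and there one finds a barrier of 20.3 kcal/mol in free energy (harmonic, 1 M) above the separated molecules at ωB97M-V/def2-TZVP//B3LYP-D3(BJ)/def2-SVP in the gas phase. Beside it stands a barrier of 21.0 kcal/mol in free energy (low modes after Grimme, 1 M) above the separated molecules at ωB97M-V/def2-TZVP//B3LYP-D3(BJ)/def2-SVP in the gas phase.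

Now for where the step leads. The path shows a -24.0 kcal/mol reaction energy in electronic energy between the minima at the two ends of the path at B3LYP-D3(BJ)/def2-SVP in the gas phase. Next stands a -34.2 kcal/mol reaction energy in electronic energy between the minima at the two ends of the path at ωB97M-V/def2-TZVP//B3LYP-D3(BJ)/def2-SVP in the gas phase. The step ends with a -43.7 kcal/mol reaction energy in electronic energy between the separate, relaxed molecules of the two sides at ωB97M-V/def2-TZVP//B3LYP-D3(BJ)/def2-SVP in the gas phase. The blind forecast of -40.0 kcal/mol for the reaction energy in electronic energy between the separate, relaxed molecules of the two sides at ωB97M-V/def2-TZVP//B3LYP-D3(BJ)/def2-SVP in the gas phase came out 3.7 kcal/mol too high.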